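`C/[N:4]=[N+:5](\C)[N-:2]C(=O)C(F)(F)F.C/[CH:6]=[CH:9]/C`

Bonds in play, by label: N4-C6, N2-C9, N4-N5 and C6-C9, all in `C/[N:4]=[N+:5](\C)[N-:2]C(=O)C(F)(F)F.C/[CH:6]=[CH:9]/C>>C[N:4]1[N:5](C)[N:2](C(=O)C(F)(F)F)[C@@H:9](C)[C@@H:6]1C`. The step drawn here, read from left to right, is a 1,3-dipolar cycloaddition of an azimine to an alkene.

Now the bookkeeping. N4-C6 forms. N2-C9 forms. N4-N5 drops to a single bond. C6-C9 drops to a single bond. Nothing breaks outright as drawn: those two old double bonds stay on as single bonds.

Start with the azimine, `C/[N:4]=[N+:5](\C)[N-:2]C(=O)C(F)(F)F`. Its backbone is a chain of three nitrogens, with N5 in the middle, N4 at one end and N2 at the other. N4 carries a methyl group and is double-bonded to N5. N5 carries another methyl group and the formal plus charge. N2 carries the formal minus charge and a trifluoroacetyl group: a carbonyl carbon bound to N2, with a trifluoromethyl group on that carbon. Neither N4 nor N2 bears a hydrogen.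

The alkene is `C/[CH:6]=[CH:9]/C`, a four-carbon chain. C6 and C9 are its two double-bonded carbons, each with one methyl group and one hydrogen, and the two methyl groups are drawn trans.

What is new in the product, `C[C@H]1[C@H](C)N(C(=O)C(F)(F)F)N(C)N1C`, is a five-membered ring of three nitrogens and two carbons. It has no formal charges as drawn, each ring nitrogen keeps its substituent, and each ring carbon, bearing its methyl group and hydrogen, is a defined stereocentre.

Counted from the separated molecules: electronic energies, gas phase, geometries from B3LYP-D3(BJ)/def2-SVP throughout. Between B3LYP-D3(BJ)/def2-SVP and B3LYP-D3(BJ)/def2-TZVP this step's barrier moves by +7.1 kcal/mol: from 5.7 kcal/mol to 12.8 kcal/mol. The 154 steps of its class computed alike show +6.4 kcal/mol in the median for that change, eight of ten between +4.5 kcal/mol and +7.8 kcal/mol: this step lies inside that span. What to allow for on a next step of this class computed alike: 1.9 kcal/mol around the barrier at B3LYP-D3(BJ)/def2-SVP with the class's median added, as in eight of ten or more of these steps. This step's own sum, 12.1 kcal/mol, misses its barrier at B3LYP-D3(BJ)/def2-TZVP by 0.7 kcal/mol: within the allowance.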